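In the reactant `C[C:1](C)=[N:3][C@@H:2](N)[NH:6]C`, C1 carries two methyl groups and is joined to N3 by a double bond. N3 is singly bonded to C2, a carbon that holds one hydrogen, a primary amino group and the methylamino nitrogen N6. In the product `C[C:1](C)(/[N:3]=[CH:2]/N)[NH:6]C`, N6 with its methyl group and its hydrogen sits on C1, while C2 keeps its hydrogen and its amino group. Reading the two drawings against each other gives the changes. N6-C1 forms and C2-N6 breaks, so the methylamino group moves from one neighbour of N3 to the other. C1-N3 drops to a single bond, and C2-N3 rises to a double bond. The double bond to nitrogen thus changes sides as the amino substituent passes across. At the saddle point the reacting atoms C1, N3, C2 and N6 form a ring of four atoms.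

The saddle point and the minima on both sides of it were optimised at B3LYP-D3(BJ)/def2-SVP, and every other level enters as a single point on those geometries. Two things are open. How high is the barrier of this shift of N6? By how much does that number differ when the energy is evaluated at another level? An energy needs its convention: what follows is electronic energy at B3LYP-D3(BJ)/def2-SVP in the gas phase wherever nothing else is named, with each barrier counted from the minimum at the reactant end of the path.

The shifts come first, each taken from the level of the geometries. According to the calculation, set against B3LYP-D3(BJ)/def2-SVP, M06-2X/def2-TZVP//B3LYP-D3(BJ)/def2-SVP moves the barrier, counted from the minimum at the reactant end of the path, by 0.0 kcal/mol, which counts as about the same, both in electronic energy in the gas phase. For the remaining level, set against B3LYP-D3(BJ)/def2-SVP, ωB97M-V/def2-TZVP//B3LYP-D3(BJ)/def2-SVP lowers the barrier, counted from the minimum at the reactant end of the path, by 1.2 kcal/mol, both in electronic energy in the gas phase.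

The barriers themselves come next, in the same order of levels. The migration of N6 across N3 has a barrier of 49.5 kcal/mol in electronic energy above the minimum at the reactant end of the path at B3LYP-D3(BJ)/def2-SVP in the gas phase. The single points on these structures yield a barrier of 49.5 kcal/mol in electronic energy above the minimum at the reactant end of the path at M06-2X/def2-TZVP//B3LYP-D3(BJ)/def2-SVP in the gas phase. The third evaluation returns a barrier of 48.3 kcal/mol in electronic energy above the minimum at the reactant end of the path at ωB97M-V/def2-TZVP//B3LYP-D3(BJ)/def2-SVP in the gas phase.

The reaction energies, from reactant minimum to product minimum, complete the account. For the exchange of C2-N6 against N6-C1 the computed value is a reaction energy of -7.1 kcal/mol in electronic energy between the minima at the two ends of the path at B3LYP-D3(BJ)/def2-SVP in the gas phase. The second level assigns the step a reaction energy of -7.1 kcal/mol in electronic energy between the minima at the two ends of the path at M06-2X/def2-TZVP//B3LYP-D3(BJ)/def2-SVP in the gas phase. The third level assigns it a reaction energy of -6.7 kcal/mol in electronic energy between the minima at the two ends of the path at ωB97M-V/def2-TZVP//B3LYP-D3(BJ)/def2-SVP in the gas phase.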